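In `Cl[C:1]([CH:9]=[CH2:8])=[CH2:3].c1cc(C[CH:4]=[O:7])co1>>Cl[C:1]1=[CH:9][CH2:8][C@H:4](Cc2ccoc2)[O:7][CH2:3]1`, two bonds have to be made: C8-C4 forms between the terminal methylene carbon of the vinyl arm and the aldehyde carbon, and C3-O7 forms between the methylene carbon on the chlorine-bearing C1 and the aldehyde oxygen. The remaining changes concern double bonds: C1-C3 drops to a single bond, C8-C9 drops to a single bond, C4-O7 drops to a single bond, and C9-C1 rises to a double bond. The chlorine stays on C1, and the side chain with the furan ring stands on C4 in the product. The drawn product holds a six-membered ring of C1, C9, C8, C4, O7 and C3.

The step drawn here, read from left to right, is a hetero-Diels-Alder reaction of a diene with a heterodienophile.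

At the saddle point the reacting atoms form a ring of six atoms, and the shape is endo. The saddle point and the minima on both sides were optimised at B3LYP-D3(BJ)/def2-SVP in the gas phase; every further level below is a single point on those geometries. How high is the barrier at the level of the optimisation? What does the reaction energy come to there? And how far do these numbers differ from one level to the next?

In what follows, unless the sentence names something else, read every energy as electronic energy at B3LYP-D3(BJ)/def2-SVP in the gas phase and every barrier as measured from the separated molecules. The optimised structures give a 19.5 kcal/mol barrier in electronic energy above the separated molecules at B3LYP-D3(BJ)/def2-SVP in the gas phase. Between the two sides of the step the calculation finds a -28.5 kcal/mol reaction energy in electronic energy between the separate, relaxed molecules of the two sides at B3LYP-D3(BJ)/def2-SVP in the gas phase. These two values are the reference for each shift below.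

Two levels keep the density functional of the optimisation and exchange the basis set. The first of them yields an 18.5 kcal/mol barrier in electronic energy above the separated molecules at B3LYP-D3(BJ)/6-31G(d)//B3LYP-D3(BJ)/def2-SVP in the gas phase. For the step as a whole it has a -29.3 kcal/mol reaction energy in electronic energy between the separate, relaxed molecules of the two sides at B3LYP-D3(BJ)/6-31G(d)//B3LYP-D3(BJ)/def2-SVP in the gas phase. Set beside the level of the geometry, from B3LYP-D3(BJ)/def2-SVP to B3LYP-D3(BJ)/6-31G(d)//B3LYP-D3(BJ)/def2-SVP the barrier, counted from the separated molecules, moves by 1.0 kcal/mol: the two values count as about the same; both barriers are in electronic energy in the gas phase.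

The second of them carries a 23.7 kcal/mol barrier in electronic energy above the separated molecules at B3LYP-D3(BJ)/def2-TZVP//B3LYP-D3(BJ)/def2-SVP in the gas phase. The step as a whole comes to a -22.1 kcal/mol reaction energy in electronic energy between the separate, relaxed molecules of the two sides at B3LYP-D3(BJ)/def2-TZVP//B3LYP-D3(BJ)/def2-SVP in the gas phase. Here from B3LYP-D3(BJ)/def2-SVP to B3LYP-D3(BJ)/def2-TZVP//B3LYP-D3(BJ)/def2-SVP the barrier, counted from the separated molecules, rises by 4.2 kcal/mol; both barriers are in electronic energy in the gas phase.

The last two levels use another density functional, each with its own basis set. The first of this pair yields a 24.2 kcal/mol barrier in electronic energy above the separated molecules at M06-2X/6-311+G(d,p)//B3LYP-D3(BJ)/def2-SVP in the gas phase. Its value for the step as a whole is a -30.4 kcal/mol reaction energy in electronic energy between the separate, relaxed molecules of the two sides at M06-2X/6-311+G(d,p)//B3LYP-D3(BJ)/def2-SVP in the gas phase. Set beside the level of the geometry, from B3LYP-D3(BJ)/def2-SVP to M06-2X/6-311+G(d,p)//B3LYP-D3(BJ)/def2-SVP the barrier, counted from the separated molecules, rises by 4.7 kcal/mol; both barriers are in electronic energy in the gas phase.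

The final level carries a 26.1 kcal/mol barrier in electronic energy above the separated molecules at M06-2X/def2-TZVP//B3LYP-D3(BJ)/def2-SVP in the gas phase. For the step as a whole it has a -29.4 kcal/mol reaction energy in electronic energy between the separate, relaxed molecules of the two sides at M06-2X/def2-TZVP//B3LYP-D3(BJ)/def2-SVP in the gas phase. Here from B3LYP-D3(BJ)/def2-SVP to M06-2X/def2-TZVP//B3LYP-D3(BJ)/def2-SVP the barrier, counted from the separated molecules, rises by 6.6 kcal/mol; both barriers are in electronic energy in the gas phase.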